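The forecaster had the structures of the two reactants and the list of bonds that change, together with the level and the medium, and it had no number from the calculation, neither an energy nor a length. What it saw can be written out in full: `C[C@@H](O)[C@H]1C(=O)N2C(C(=O)O)=C(S[C@H]3C[C@@H]([C@H]4CCN(C)O4)[N@@H+:11]([C@:2](Oc4ccccc4)(OC(C)(C)C)[O-:7])C3)[C@H](C)[C@H]12.[nH:3]1cccc[c:9]1=[O:8]>>OC(=O)C1N2[C@H]([C@H](C=1S[C@H]1C[C@H]([N:11](C1)[C@:2](Oc1ccccc1)(OC(C)(C)C)[OH:7])[C@H]1CCN(O1)C)C)[C@@H]([C@@H](C)O)C2=O.c1c[n:3][c:9](cc1)[OH:8]`. The step is a proton relay through 2-pyridone that turns a zwitterionic tetrahedral adduct into the neutral one.

Reading the drawing, N11 carries H11 and a formal positive charge, and it is bonded to C2. C2 in turn bears O7, which carries a formal negative charge, along with a phenoxy group and a tert-butoxy group. In the pyridone, the ring nitrogen N3 carries H3 and is bonded to C9, which bears O8 as a carbonyl oxygen. Two bonds form, O7-H3 and H11-O8, and two break, N11-H11 and N3-H3. The drawn charges on N11 and O7 are gone in the product, and the pyridone leaves as the hydroxypyridine, with the former H11 on O8 and N3 bare of hydrogen.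

From these structures the forecaster reasoned toward a barrier. It reasoned that the alkoxide at O7 was by far the strongest base present. H3 should therefore reach O7 first, and that should leave transient pyridonate character on the shuttle. That character should then pull H11 off N11. The forecaster judged that the barrier would be chiefly the cost of compressing the ring of contacts around C2. The forecaster thought the step strongly exothermic. It concluded that the transition state should be early with respect to H11. N11-H11 would then be modestly stretched from its normal distance. H11-O8 would fall short of a full bond, but strong basicity at O8 should keep that contact tight once H3 has left.

Three questions stand open: how high the barrier is, how long N11-H11 is at the transition state, and how long H11-O8 is there. The scale is gas-phase electronic energy, from the minimum at the start of the path; in that minimum the molecules form one complex. The neural network potential OrbMol v2 gave energies and coordinates.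

For this proton relay the calculation arrives at a barrier that comes to 5.6 kcal/mol. The blind forecast of 3.0 kcal/mol for the barrier lies 2.6 kcal/mol under the calculated value. Over the whole step it gives a reaction energy of -1.9 kcal/mol from one end of the path to the other, where the products stay together as one complex. At this level, and measured from complex to complex, the step is less exothermic than the forecaster thought. A single conformer and arrangement of the partners was followed, and a lower one may exist.

The geometries come next. Of the bonds that the relay opens, the two to nitrogen show an N11-H11 length of 1.05 Å at the reactant end and an N3-H3 distance of 1.05 Å in the path's first minimum. The two bonds to oxygen come to an O7-H3 distance of 1.00 Å at the path's product end and an H11-O8 distance of 0.99 Å at the path's product end. Those four lengths frame the saddle point. The bond orders are of Wiberg's kind, computed with GFN2-xTB.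

Around H3 the geometry shows an O7-H3 length of 1.15 Å at the saddle and an N3-H3 distance of 1.35 Å in the transition state. The same proton carries an O7-H3 bond order of 0.50 and an N3-H3 bond order of 0.36. In the frame that holds the two protons, the computation gives a C2-O7 bond order of 1.12 and an O8-C9 bond order of 1.38. Around H11 stand an N11-H11 bond order of 0.64 and an H11-O8 bond order of 0.24.

On the nitrogen side, the optimised structure shows N11-H11 at 1.13 Å at the saddle point. The guess of 1.18 Å for N11-H11 is 0.05 Å longer than the calculated value. On the oxygen side stands an H11-O8 distance of 1.43 Å at the saddle point. The forecast of 1.35 Å for H11-O8 is 0.08 Å shorter than the calculated value. The potential imitates ωB97M-V with def2-TZVPD. One shift fitted to DFT on steps of this kind lowered the energy of the saddle point by three tenths of a kcal/mol. Zero-point energy is missing from the electronic energies, and a hydrogen moves in this step.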